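Student: How close can someone come to this transition state with nothing but the drawn structures to go on?

Let us begin with what the forecaster could see. It had the two drawn reactants, the drawn product, the list of bonds that change, the method and the medium. It had no energy, no length and no bond order from any calculation. The reaction is `CC[C:4]#[N+:3][O-:2].CO/[CH:1]=[CH:5]/C#N>>CC[C:4]1=[N:3][O:2][C@H:1](OC)[C@H:5]1C#N`, and partner A is `CC[C:4]#[N+:3][O-:2]`, which bears O2, N3 and C4, and partner B is `CO/[CH:1]=[CH:5]/C#N`, which bears C1 and C5. In the drawing, partner A is a chain with O2, N3 and C4 in a row and an ethyl group on C4. Partner B has a methoxy group on C1 and a cyano group on C5. C4-C5 forms and O2-C1 forms, so a five-membered ring closes in the product.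

The forecaster reasoned that the methoxy group pushes electron density into the alkene and that the cyano group pulls it out. It mistook the carbon end of partner A for the more nucleophilic end, which in a nitrile oxide is the oxygen, and thought that the carbon end would reach for the cyano-bearing carbon. The oxygen end was expected to settle on the methoxy-bearing carbon with a longer contact. Both contacts were expected to stand well above their final lengths, and from that the forecaster concluded that the transition state would be early. For the barrier, the forecaster argued that substituents at both alkene carbons and the conjugation within partner B should add some cost. It also reasoned that bringing two free molecules into one should add an entropy penalty to the free energy.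

Now to the optimised saddle point, where the reacting atoms form a ring of five atoms. In the calculation the path has a single stage, and the saddle point has a single imaginary frequency of 441i cm-1. The carbon-carbon contact comes out with C4-C5 at 2.19 Å at the transition state, against C4-C5 at 1.53 Å at the product end of the path. On this contact, the blind forecast of 2.15 Å for C4-C5 at the transition state is 0.04 Å shorter than the calculated value and counts as a hit. The other contact is found with O2-C1 at 2.25 Å, against O2-C1 at 1.43 Å at the product end of the path. The blind forecast of 2.40 Å for O2-C1 at the transition state is 0.15 Å longer than the calculated value and counts as a hit.

How far have the bonds come? A word on terms is needed here: by bond order is meant the Wiberg bond order in the IAO basis, by charge the IAO charge, at B3LYP-D3(BJ)/def2-SVP. By that measure C4-C5 has covered 32% of the way to its product bond order at the transition state, and O2-C1 has covered 24% of the way to its product bond order. Over the pair, on average the two forming bonds stand at 28% of their change in bond order. As to where the saddle point lies on the path, the blind forecast that the transition state would be early holds: this is an early transition state.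

That leaves the height of the climb. The convention is this: barriers are counted from the separated molecules; unless something else is named they are given in free energy (low modes after Grimme, 1 atm), in the gas phase, at ωB97M-V/def2-TZVP//B3LYP-D3(BJ)/def2-SVP. The product side lies at a reaction energy of -29.4 kcal/mol in free energy (low modes after Grimme, 1 atm) between the separate, relaxed molecules of the two sides at ωB97M-V/def2-TZVP//B3LYP-D3(BJ)/def2-SVP in the gas phase. For the climb itself the calculation gives a 25.5 kcal/mol barrier in free energy (low modes after Grimme, 1 atm) above the separated molecules at ωB97M-V/def2-TZVP//B3LYP-D3(BJ)/def2-SVP in the gas phase. Set against that value, the blind forecast of 24.0 kcal/mol for the barrier in free energy (low modes after Grimme, 1 atm) above the separated molecules at ωB97M-V/def2-TZVP//B3LYP-D3(BJ)/def2-SVP in the gas phase lies 1.5 kcal/mol under the calculated value and counts as a hit.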